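Start with what the drawing alone can vouch for: `CC(C)OC[C:7](C)=[O+:3][BH-:9](C)C>>CC(C)OC[C@H:7](C)[O:3][B:9](C)C`. C7 carries a methyl group and a methylene that leads to the isopropyl ether oxygen, and it is double-bonded to O3. O3 bears the formal positive charge and is bonded to B9. B9 bears the formal negative charge, two methyl groups and H9.

The step drawn here, read from left to right, is a hydride shift from boron to carbon in the Lewis adduct of a borane and a carbonyl compound.

The bookkeeping is plain: H9-C7 forms, B9-H9 breaks, and C7-O3 drops to a single bond. The drawing stops there. How far apart are C7 and H9 at the saddle point, and how much has B9-H9 stretched? The starting structure has B9-H9 at 1.23 Å at the reactant end of the path. The saddle point has lengths of 1.96 Å for H9-C7 and 1.26 Å for B9-H9 at the transition state, and the product structure has H9-C7 at 1.10 Å at the product end of the path.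

Lengths alone leave the extent of bonding open, so a second measure has to be defined. The charges are IAO charges and the bond orders are of Wiberg's kind, in the IAO basis, at B3LYP-D3(BJ)/def2-SVP. How far has each bond come? H9-C7 has made 9% of its change in bond order at the transition state, and B9-H9 has made 14% of its change in bond order. What about the bonds around O3? The saddle point shows a C7-O3 bond order of 1.45 and a B9-O3 bond order of 0.46. Where on the path does this place the saddle point, and is there any intermediate stop? The transition state is early, and the path runs in one stage.

Has H9 changed its charge by then? The calculation assigns a charge of -0.07 e on H9 at the reactant end of the path and a charge of -0.03 e on H9 at the transition state.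

Now the height, and the question of whether it hangs on one functional. The level is ωB97M-V/def2-TZVP//B3LYP-D3(BJ)/def2-SVP in the gas phase, the energies are given in free energy (harmonic, 1 M) and a barrier is counted from the minimum at the reactant end of the path, unless something else is named. Then, level after level on the same structures (the saddle point and the minima on both sides, from B3LYP-D3(BJ)/def2-SVP), the barrier in free energy (harmonic, 1 M) above the minimum at the reactant end of the path in the gas phase reads 13.3 kcal/mol at B3LYP-D3(BJ)/def2-SVP, 12.1 kcal/mol at PBE0-D3(BJ)/def2-SVP, 11.4 kcal/mol at PBE0-D3(BJ)/def2-TZVP, 12.6 kcal/mol at ωB97X-D/6-311+G(d,p) and 12.1 kcal/mol at ωB97M-V/def2-TZVP.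

Where does the step end? The calculation closes it with a -38.2 kcal/mol reaction energy in free energy (harmonic, 1 M) between the minima at the two ends of the path at ωB97M-V/def2-TZVP//B3LYP-D3(BJ)/def2-SVP in the gas phase.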